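The bonds to be made and broken run between the labelled atoms of `Fc1ccccc1[C:4]#[N+:2][S-:3].NC(=O)[CH:5]=[CH2:1]>>NC(=O)[C@H:5]1[C:4](c2ccccc2F)=[N:2][S:3][CH2:1]1`. As drawn, from left to right, this step is a 1,3-dipolar cycloaddition of a nitrile sulfide to an alkene. Two bonds form, C4-C5 and S3-C1. No bond breaks outright; what gives way between the labelled atoms is bond order. C4-N2, a triple bond as drawn, drops to a double bond, and C5-C1, a double bond as drawn, drops to a single bond.

The molecule on the left holds three reacting atoms in an open chain, C4, N2 and S3. C4 is the nitrile carbon, and its one substituent is a phenyl ring with a fluorine on the ring carbon next to the point of attachment. N2 carries a formal positive charge. S3 stands at the end of the chain, with a formal negative charge and no substituent. The second molecule is acrylamide, which brings the two reacting atoms C5 and C1. C1 is an unsubstituted methylene end. C5 bears one hydrogen and the primary amide group, attached through its carbonyl carbon. The amide nitrogen and oxygen take no part in the bonds that change. The drawing fixes how the ends pair: the aryl-bearing C4 meets the amide-bearing C5, and the sulfur end S3 meets the unsubstituted C1.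

The product is a neutral five-membered ring with sulfur and nitrogen adjacent, and both formal charges are gone. C4 keeps the fluorophenyl ring and now has C5 as a neighbour, S3 now bears C1, and C5 is a stereocentre, drawn as one configuration.

On geometries from B3LYP-D3(BJ)/def2-SVP throughout: electronic energies in the gas phase, with barriers from the complex of the two partners. From the separated molecules this step's barrier at B3LYP/def2-SVP reads 11.8 kcal/mol; they first bind to a complex 2.1 kcal/mol below them, and from that complex the barriers here are counted. The depth of the complex is no sharp number here: in a double-zeta basis close partners borrow each other's basis functions, and that lowers both the complex and the transition state by a few kcal/mol against the separated molecules. This step's barrier is 13.9 kcal/mol at B3LYP/def2-SVP and 11.4 kcal/mol at B3LYP-D3(BJ)/def2-SVP: it moves by -2.5 kcal/mol. The 667 steps of its class computed alike show -2.7 kcal/mol in the median for that change, eight of ten between -3.8 kcal/mol and -1.2 kcal/mol: this step lies inside that span. What to allow for on a next step of this class computed alike: 1.5 kcal/mol around the barrier at B3LYP/def2-SVP with the class's median added, as in eight of ten or more of these steps. For this step the sum is 11.2 kcal/mol and the barrier at B3LYP-D3(BJ)/def2-SVP 11.4 kcal/mol: 0.2 kcal/mol apart, within the allowance; without the median added the miss is 2.5 kcal/mol; this step is itself among the 667 steps counted.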